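`O=C1CC[N+:7](=[CH2:5])[N-:9]1.CC(=O)N(C)[CH:1]=[CH2:6]>>CC(=O)N(C)[C@@H:1]1[CH2:5][N:7]2CCC(=O)[N:9]2[CH2:6]1`

`O=C1CC[N+:7](=[CH2:5])[N-:9]1.CN(C)C(=O)[CH:1]=[CH2:6]>>CN(C)C(=O)[C@@H:1]1[CH2:5][N:7]2CCC(=O)[N:9]2[CH2:6]1`

One class holds both reactions shown: taken from left to right as drawn, either one is a 1,3-dipolar cycloaddition of an azomethine imine to an alkene.

The single change between the two reactions is the group on C1: the acetyl(methyl)amino member carries an acetyl(methyl)amino group there, bonded to C1 through its nitrogen, and the dimethylcarbamoyl member carries a dimethylcarbamoyl group, bonded to C1 through its carbonyl carbon. On the left-hand side of each reaction stand two molecules. One is the azomethine imine, a five-membered ring with a ring carbonyl group, in which N7 bears the positive charge and the exocyclic methylene carbon C5, and N9 bears the negative charge. The other is the alkene with the double bond C1-C6, where C6 is the methylene end. On the right-hand side stands one molecule without formal charges, built of two five-membered rings that share N7 and N9. In both members, C5-C1 forms and N9-C6 forms, and these two bonds close the new ring of C1, C5, N7, N9 and C6. C5-N7 drops to a single bond, and C1-C6 drops to a single bond. The group sits directly on C1, an atom whose bonds change, on both sides of each reaction; on the right-hand side, C1 is the ring carbon bonded to C5 and C6.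

Structures are not part of the comparison: reactants and products are those optimised at B3LYP-D3(BJ)/def2-SVP for both levels; gas phase and electronic energy are common to the four reaction energies; lower means more negative or less positive, and a lower member is named only where the two differ by more than 1.0 kcal/mol; one definition serves both members: right-hand side less left-hand side, taken between the separate, relaxed molecules of the two sides. At B3LYP-D3(BJ)/def2-SVP, -35.8 kcal/mol is computed as the reaction energy of the acetyl(methyl)amino member, -42.5 kcal/mol as that of the dimethylcarbamoyl member; the dimethylcarbamoyl member's reaction energy is the lower of the two, by 6.7 kcal/mol. The acetyl(methyl)amino member has a reaction energy of -38.8 kcal/mol at ωB97M-V/def2-TZVP, the dimethylcarbamoyl member one of -45.1 kcal/mol; the dimethylcarbamoyl member's reaction energy is the lower of the two, by 6.3 kcal/mol. Subtracting the acetyl(methyl)amino member's reaction energy from the dimethylcarbamoyl member's gives the energy of a formal exchange: the dimethylcarbamoyl member's reaction forwards, the acetyl(methyl)amino member's backwards. From B3LYP-D3(BJ)/def2-SVP to ωB97M-V/def2-TZVP, -3.0 kcal/mol is the shift of the acetyl(methyl)amino member's reaction energy and -2.6 kcal/mol that of the dimethylcarbamoyl member's; with its sign, the difference is -6.7 kcal/mol before and -6.3 kcal/mol after the change, 0.4 kcal/mol apart. For this class the count runs over 288 pairs, which draw on 303 reactions: the median shift of a reaction energy is 2.0 kcal/mol in size, the median change of a difference 0.5 kcal/mol; eight in ten differences change by 1.0 kcal/mol or less; 200 pairs can be ranked at B3LYP-D3(BJ)/def2-SVP, and at ωB97M-V/def2-TZVP the ranking is unchanged in 180, reversed in none and lost, as too close, in 20; this pair is one of the pairs counted for the class. If a pair is a new one of this class, the difference at ωB97M-V/def2-TZVP can be put equal to the one at B3LYP-D3(BJ)/def2-SVP, a rule that is off by 1.0 kcal/mol or less eight times out of ten; the lower member stays the lower in 180 of 200 pairs that can be ranked; a difference changes by 0.5 kcal/mol in the median, a reaction energy on its own shifts by 2.0 kcal/mol: at least twice as much; the 1.0 kcal/mol reflects how the differences scatter, not how accurate either level is. This pair's own difference changes by 0.4 kcal/mol between the two settings, within the rule's 1.0 kcal/mol; the ranking is the same both times: the dimethylcarbamoyl member lies lower at B3LYP-D3(BJ)/def2-SVP and at ωB97M-V/def2-TZVP.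

How often such an estimate holds was counted on some computed cases of the class; for further cases it may hold less often.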